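`F[C:5](=[CH2:8])[CH2:2][CH2:3][C:6](Cl)=[CH2:9]`

Take nothing on trust and begin with what is drawn. A fluorine sits on C5 and a chlorine on C6. C5 carries a double bond to C8, and C6 carries a double bond to C9. C2 and C3 are methylene groups, each bonded to one of the halogen-bearing carbons, and C2-C3 joins them.

Here is the step as drawn: `F[C:5](=[CH2:8])[CH2:2][CH2:3][C:6](Cl)=[CH2:9]>>F[C:5]([CH2:8][CH2:9][C:6](Cl)=[CH2:3])=[CH2:2]`. C8-C9 forms and C2-C3 breaks. C5-C2 and C3-C6 each rise to a double bond, and C8-C5 and C6-C9 each drop to a single bond.

The step drawn here, read from left to right, is a Cope rearrangement.

The molecules on the two sides of this step are the same, though atoms have changed places: the step is degenerate.

The forecaster reasoned that the two identical sides would put the transition state at the midpoint of the path. It reasoned that fluorine on C5 and chlorine on C6 would occupy the same kind of position, and that this should keep the breaking of C2-C3 and the forming of C8-C9 going together. The forecaster expected one stage through a single transition state. The forecaster expected the boat arrangement to cost energy, and it reasoned that the two halogens should take some of that back.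

Before trusting any figure, fix the terms: unless the sentence names something else, read every energy as electronic energy at B3LYP-D3(BJ)/def2-SVP in the gas phase and every barrier as measured from the minimum at the reactant end of the path. This step's numbers are for its boat transition state. Further, by bond order is meant the Wiberg bond order in the IAO basis, by charge the IAO charge.

How long are C8-C9 and C2-C3 near the start of the stretch? 4% into the stretch of the path in which the bonds change, the electronic energy at B3LYP-D3(BJ)/def2-SVP in the gas phase stands at 19.0 kcal/mol above the minimum at the reactant end of the path; C8-C9 is 2.58 Å long (bond order 0.05), C2-C3 is 1.65 Å long (0.91).

Where on the way does the transition state lie? The transition state is reached at 50% of the stretch of the path in which the bonds change. The blind forecast that the transition state would be central holds: early or late is judged here by the bond orders: on average the two forming and breaking bonds have come 50% of their way at the transition state (early under 40%, late over 60%), which makes it central; the place on the way, in per cent of the stretch, is a second measure.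

How high does the path reach at that transition state? The calculation finds a barrier of 45.4 kcal/mol at ωB97M-V/def2-TZVP//B3LYP-D3(BJ)/def2-SVP in the gas phase, in electronic energy, above the minimum at the reactant end of the path. Beside it stands a barrier of 39.7 kcal/mol at B3LYP-D3(BJ)/def2-SVP in the gas phase, in electronic energy, above the minimum at the reactant end of the path. The blind forecast of 39.0 kcal/mol for the barrier in electronic energy above the minimum at the reactant end of the path at B3LYP-D3(BJ)/def2-SVP in the gas phase came out 0.7 kcal/mol too low, which counts as a hit.

Do C2-C3 and C8-C9 really keep pace, or does one run ahead of the other? C8-C9 is half changed at 53% of the stretch of the path in which the bonds change, and C2-C3 is half changed at 47% of that stretch. On the sequence, the blind forecast that the two bonds would change together along the path comes close, as the bonds nearly keep pace: the numbers lean against it only in putting C2-C3 slightly ahead, and not by enough on every measure for a firm call.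

Is there an intermediate hiding anywhere along the path? The forecast that the path would run in one stage holds: the path runs in one stage.

What of C8-C9 and C2-C3 on the far side of the transition state? 96% into the stretch of the path in which the bonds change, the electronic energy at B3LYP-D3(BJ)/def2-SVP in the gas phase stands at 19.0 kcal/mol above the minimum at the reactant end of the path; C8-C9 is 1.65 Å long (bond order 0.91), C2-C3 is 2.58 Å long (0.05).

The point at 96% of that stretch is not the path's end: its energy stands 19.0 kcal/mol above the minimum at the product end of the path. The calculation gives a reaction energy of 0.0 kcal/mol at B3LYP-D3(BJ)/def2-SVP in the gas phase, in electronic energy, between the minima at the two ends of the path.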